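Notes to self on this six-membered lactone, reaction as drawn: `O=[C:2]1[CH2:6][CH:1]=[CH:5][C@@H:8](c2ccncc2)[O:7]1>>O=[C:2]=[O:7].c1cc(/[CH:8]=[CH:5]\[CH:1]=[CH2:6])ccn1`.

The forecaster thought that the ring would come apart in one event. It pictured carbon dioxide leaving and the four remaining carbons ending as a diene conjugated into the pyridyl ring.

The step drawn here, read from left to right, is a retro-hetero-Diels-Alder loss of carbon dioxide from a 3,6-dihydro-2-pyranone to a diene.

Reading the drawing: the ring runs C2, C6, C1, C5, C8, O7, and C8 carries the pyridyl ring. C6-C2 breaks and C8-O7 breaks. C6-C1 rises to a double bond, C5-C8 rises to a double bond, C1-C5 drops to a single bond, and O7-C2 rises to a double bond.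

The forecaster expected the two breaking bonds to differ. It argued that the heteroaryl group on C8 would stabilise the incipient C5-C8 double bond through conjugation. C6 was thought to stand next to the forming terminal double bond alone, so C6-C2 should lag somewhat. The forecaster expected both bonds to be stretched beyond their normal lengths at the saddle point, with C8-O7 the further stretched of the two.

For the barrier, the forecaster reasoned that two single bonds had to break with only partial compensation at the saddle point. It assumed that the pyridyl group would help a little by stabilising the forming diene. The forecaster expected the gain from the products to arrive only once carbon dioxide had become linear, and it concluded that the transition state should be central.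

Now the optimised structures. The ring starts out with C6-C2 at 1.52 Å at the reactant end of the path, and then comes C6-C2 at 1.78 Å at the transition state. The forecast of 2.05 Å for C6-C2 is 0.27 Å longer than the calculated value.

The oxygen side of the ring starts out with C8-O7 at 1.43 Å at the reactant end of the path, and then comes C8-O7 at 2.22 Å at the transition state. For this bond, the forecast of 2.20 Å for C8-O7 is 0.02 Å shorter than the calculated value and counts as a hit.

How far has each bond come? The charges are IAO charges and the bond orders are of Wiberg's kind, in the IAO basis, at B3LYP-D3(BJ)/def2-SVP. The breaking pair carries a bond order of 0.60 for C6-C2 at the transition state and a bond order of 0.24 for C8-O7. On the carbon dioxide side stands a bond order of 1.52 for O7-C2. Along the four-carbon chain come a bond order of 1.30 for C6-C1, a bond order of 1.42 for C5-C8 and a bond order of 1.45 for C1-C5. C6-C2 has made 38% of its change in bond order, and C8-O7 has made 74% of its change in bond order. The two breaking bonds have made 56% of their change in bond order on average. As for the overall look of the saddle point, the blind forecast that the transition state would be central holds: this is a central transition state. The path has a single stage, and along the path C6-C2 lags behind C8-O7.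

The charges on the departing atoms belong in these notes too. The calculation sets O7 with a charge of -0.34 e at the reactant end of the path beside O7 with a charge of -0.45 e at the transition state. For the carbonyl carbon it sets C2 with a charge of 0.52 e at the reactant end of the path beside C2 with a charge of 0.54 e at the transition state.

Now the energy. What follows is electronic energy at ωB97M-V/def2-TZVP on geometries from B3LYP-D3(BJ)/def2-SVP in the gas phase wherever nothing else is named, with each barrier counted from the reactant at its lowest located minimum. Between the two ends of the step the calculation finds a reaction energy of 0.5 kcal/mol in electronic energy between the separate, relaxed molecules of the two sides at ωB97M-V/def2-TZVP//B3LYP-D3(BJ)/def2-SVP in the gas phase. A note on the continuum media: going from the gas phase to a conductor-like polarizable continuum model of acetonitrile at B3LYP-D3(BJ)/def2-SVP, in electronic energy, lowers the barrier, counted from the reactant at its lowest located minimum, by 1.6 kcal/mol. For the other end of the range of media, going from the gas phase to the SMD (solvation model based on density) continuum model of toluene at B3LYP-D3(BJ)/def2-SVP, in electronic energy, moves the barrier, counted from the reactant at its lowest located minimum, by 0.1 kcal/mol, which counts as about the same. Back in the gas phase, the barrier in electronic energy above the reactant at its lowest located minimum in the gas phase, always with the saddle point and the minima on both sides as optimised at B3LYP-D3(BJ)/def2-SVP, comes to 38.9 kcal/mol at B3LYP-D3(BJ)/def2-SVP, 47.4 kcal/mol at M06-2X/def2-TZVP, 44.6 kcal/mol at PBE0-D3(BJ)/def2-SVP, 45.0 kcal/mol at ωB97X-D/def2-TZVP and 46.7 kcal/mol at ωB97M-V/def2-TZVP. The blind forecast of 38.0 kcal/mol for the barrier in electronic energy above the reactant at its lowest located minimum at ωB97M-V/def2-TZVP//B3LYP-D3(BJ)/def2-SVP in the gas phase lies 8.7 kcal/mol under the calculated value.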